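Which bonds have to be made, and which change their order, among the labelled atoms of `FC(F)(F)[C:7]#[N+:5][O-:3].C/[CH:1]=[N:8]/c1ccc(F)cc1>>C[C@H:1]1[O:3][N:5]=[C:7](C(F)(F)F)[N:8]1c1ccc(F)cc1`?

As drawn, from left to right, this step is a 1,3-dipolar cycloaddition of a nitrile oxide to an imine.

Two bonds form, C7-N8 and O3-C1, and each of them joins one molecule to the other. C7-N5, a triple bond as drawn, drops to a double bond. N8-C1 drops to a single bond. As drawn, no bond breaks: atoms joined in a reactant stay joined in the product.

What is the first molecule? `[O-:3][N+:5]#[C:7]C(F)(F)F` is a nitrile oxide, a chain of three atoms. C7 is triply bonded to N5, and N5 is singly bonded to O3. N5 bears a positive formal charge and O3 a negative one. The one substituent on C7 is a trifluoromethyl group.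

What is the second molecule? `C/[CH:1]=[N:8]/c1ccc(F)cc1` is an imine with a double bond between C1 and N8. C1 bears a methyl group and one hydrogen. N8 bears a para-fluorophenyl ring. The methyl group and the ring are drawn on opposite sides of the double bond.

Which end meets which? The carbon end of the nitrile oxide, C7, meets the imine nitrogen N8, and its oxygen end, O3, meets the imine carbon C1. At the saddle point the reacting atoms form a ring of five atoms.

What is new in `C[C@H:1]1[O:3][N:5]=[C:7](C(F)(F)F)[N:8]1c1ccc(F)cc1`? It holds a ring of five atoms, in the order C1, O3, N5, C7, N8. C1 bears oxygen, nitrogen, the methyl group and its hydrogen, and it is a stereocentre drawn in one configuration. C7 keeps the trifluoromethyl group, N8 keeps the aryl ring, and the formal charges are gone.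

The geometries come from B3LYP-D3(BJ)/def2-SVP; the barriers, electronic energies in the gas phase, count from the separated molecules. 8.6 kcal/mol at M06-2X/def2-TZVP, 6.9 kcal/mol at ωB97M-V/def2-TZVP: this step's barrier moves by -1.7 kcal/mol between the two. Its class, 50 steps computed alike, has a median of -2.6 kcal/mol for that change, with eight of ten from -3.4 kcal/mol to -1.6 kcal/mol: this step lies inside that span. A next step of this class computed alike: its barrier at M06-2X/def2-TZVP plus the class's median, give or take 1.0 kcal/mol, is what to expect at ωB97M-V/def2-TZVP: it held in eight of ten or more of these steps. This step's own sum, 6.0 kcal/mol, misses its barrier at ωB97M-V/def2-TZVP by 0.9 kcal/mol: within the allowance; with nothing added the two barriers lie 1.7 kcal/mol apart; this step is one of the 50 steps counted.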